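Notes to self on a pair of acyl shifts, reading the drawings before anything else. The hydrogen member is `[H]/[N:3]=[C:6](\N)[C:9](=C)[C:5](C)=O>>C=[C:9]=[C:6](N)[NH:3][C:5](C)=O` and the methyl member is `C=[C:9]([C:5](C)=O)/[C:6](N)=[N:3]/C>>C=[C:9]=[C:6](N)[N:3](C)[C:5](C)=O`. C5 is the carbonyl carbon of an acetyl group and hangs on C9, which also carries a terminal methylene. C9 is joined to C6, and C6 bears an amino group and the imine nitrogen N3. In the product the acetyl group sits on N3. C5-N3 forms, C5-C9 breaks. C6-C9 rises to a double bond, giving a cumulated pair of double bonds with the methylene end, and C6-N3 drops to a single bond. The reacting atoms N3, C6, C9 and C5 make a ring of four atoms at the transition state.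

The one change is the group on N3: hydrogen in `[H]/N=C(\N)C(=C)C(C)=O`, methyl in `C=C(C(C)=O)/C(N)=N/C`. It stands directly on an atom that gains a bond.

What would one expect from the structures alone? The forecaster pictured the lone pair of N3 as the nucleophile and the carbonyl carbon C5 as the electrophile. It reasoned that the group on N3 points away from C9 in both reactants, so that the approach should be the same in both. The forecaster held that methyl is a mild donor and should make N3 the better nucleophile. It thought that the gathering of methyl, acetyl and amino groups around N3 would eat back part of that gain. The expected outcome was a small advantage for the methyl member.

For the energies, barriers are counted from the minimum at the reactant end of the path; unless something else is named they are given in electronic energy, in the gas phase, at ωB97M-V/def2-TZVP//B3LYP-D3(BJ)/def2-SVP. On the direction of the effect, the blind forecast that the methyl member would have the lower barrier holds: the barrier in electronic energy above the minimum at the reactant end of the path at ωB97M-V/def2-TZVP//B3LYP-D3(BJ)/def2-SVP in the gas phase for the hydrogen member, 48.7 kcal/mol, is higher than that for the methyl member, 45.1 kcal/mol. Set side by side, the barrier in electronic energy above the minimum at the reactant end of the path at ωB97M-V/def2-TZVP//B3LYP-D3(BJ)/def2-SVP in the gas phase of the methyl member lies 3.6 kcal/mol below that of the hydrogen member. On its size, the blind forecast of 1.5 kcal/mol for the gap by which the methyl member would lie below the other, both barriers taken in electronic energy above the minimum at the reactant end of the path at ωB97M-V/def2-TZVP//B3LYP-D3(BJ)/def2-SVP in the gas phase, came out 2.1 kcal/mol too small.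

Now the two transition states, bond by bond. The changed group stands on N3. C5-N3 is the bond to ask about at the start. A word on bookkeeping: the bond orders are of Wiberg's kind, in the IAO basis, at B3LYP-D3(BJ)/def2-SVP. The calculation finds that the two members are about the same in the C5-N3 distance, the share of its change in bond order that C5-N3 has made and the share of its change in bond order that C5-C9 has made, all at the transition state. The hydrogen member's saddle point has C5-N3 at 1.57 Å and C5-C9 at 1.99 Å at the transition state of the hydrogen member. The methyl member's saddle point has C5-N3 at 1.56 Å and C5-C9 at 2.03 Å at the transition state of the methyl member. For the breaking bond the calculation gives a difference: C5-C9 at the transition state of the hydrogen member, 1.99 Å, is shorter than that bond at the transition state of the methyl member, 2.03 Å.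

Where does the step end in each case? According to the calculation, the reaction energy in electronic energy between the minima at the two ends of the path at ωB97M-V/def2-TZVP//B3LYP-D3(BJ)/def2-SVP in the gas phase for the hydrogen member, 13.8 kcal/mol, and that for the methyl member, 14.1 kcal/mol, are about the same.

A final check at the level of the geometries themselves. There the calculation gives a barrier of 46.3 kcal/mol in electronic energy above the minimum at the reactant end of the path at B3LYP-D3(BJ)/def2-SVP in the gas phase for the hydrogen member. Beside it stands a barrier of 42.2 kcal/mol in electronic energy above the minimum at the reactant end of the path at B3LYP-D3(BJ)/def2-SVP in the gas phase for the methyl member.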